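`[CH:1]#[N+:4][NH-:2].C[C:3]#[C:6]Cc1ccccc1`

Two bonds have to be made in this step, C1-C3 and N2-C6, and the reaction as drawn is `[CH:1]#[N+:4][NH-:2].C[C:3]#[C:6]Cc1ccccc1>>C[c:3]1[cH:1][n:4][nH:2][c:6]1Cc1ccccc1`.

One partner, `[CH:1]#[N+:4][NH-:2]`, is a chain of three heavy atoms. C1 carries one hydrogen and is joined by a triple bond to N4, which bears the formal positive charge. N4 is bonded in turn to N2, which bears one hydrogen and the formal negative charge. The other partner, `C[C:3]#[C:6]Cc1ccccc1`, is an internal alkyne: C3 carries a methyl group, C6 carries a benzyl group, and a triple bond links the two.

The two ends of the chain, C1 and N2, meet the two ends of the alkyne: C1 goes to C3, and N2 goes to C6. The product, `C[c:3]1[cH:1][n:4][nH:2][c:6]1Cc1ccccc1`, is a five-membered ring with two adjacent nitrogens. Around that ring the atoms run C3, C1, N4, N2, C6 and back to C3. The methyl group stays on C3, the benzyl group stays on C6, and C1 and N2 each keep their hydrogen. The formal charges drawn on N4 and N2 are gone in the product. C1-N4 and C3-C6 are triple as drawn in the partners and stand as ring bonds in the product, and N4-N2 stands in the ring as well.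

As drawn, from left to right, this step is a 1,3-dipolar cycloaddition of a nitrile imine to an alkyne.

The setting, unless another is named: electronic energy, B3LYP-D3(BJ)/def2-SVP, the gas phase, with a barrier measured from the complex of the two partners. The bond orders are of Wiberg's kind, in the IAO basis. The path runs in one stage.

Three questions stay open along that path. How high is the barrier? The path has to cross a barrier that comes to 15.1 kcal/mol in electronic energy above the complex of the two partners at B3LYP-D3(BJ)/def2-SVP in the gas phase. Beside it stands a barrier that comes to 16.5 kcal/mol in electronic energy above the complex of the two partners at ωB97M-V/def2-TZVP//B3LYP-D3(BJ)/def2-SVP in the gas phase.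

Where does the transition state lie? The transition state comes at 21% of the stretch of the path in which the bonds change. The atoms to watch there are C1 with C3 and N2 with C6. Once 21% of the stretch of the path in which the bonds change lies behind, the electronic energy at B3LYP-D3(BJ)/def2-SVP in the gas phase has come to 15.1 kcal/mol above the complex of the two partners; C1-C3 measures 2.30 Å (bond order 0.24), N2-C6 measures 2.43 Å (0.19).

Is this transition state early or late? Early or late is judged here by the bond orders: on average the two forming bonds have come 17% of their way at the transition state (early under 40%, late over 60%), which makes it early; the place on the way, in per cent of the stretch, is a second measure.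

The bonds to look at here are C1-C3 and N2-C6. Once 98% of the stretch of the path in which the bonds change lies behind, the electronic energy at B3LYP-D3(BJ)/def2-SVP in the gas phase has come to 84.9 kcal/mol below the complex of the two partners; C1-C3 measures 1.45 Å (bond order 1.24), N2-C6 measures 1.46 Å (1.16).

From the point at 98% of that stretch the energy has 14.5 kcal/mol yet to fall to the minimum at the product end of the path. For the whole step the calculation finds a -99.4 kcal/mol reaction energy in electronic energy between the minima at the two ends of the path at B3LYP-D3(BJ)/def2-SVP in the gas phase.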